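`COc1cccc(-c2ccc[c:9]([C:1](=O)[N:8]=[N+:7]=[N-:3])c2)c1`

Take C9-N8, which has to be made, and C9-C1 and N8-N7, which have to be broken, in this reaction: `COc1cccc(-c2ccc[c:9]([C:1](=O)[N:8]=[N+:7]=[N-:3])c2)c1>>COc1cccc(-c2ccc[c:9]([N:8]=[C:1]=O)c2)c1.[N:7]#[N:3]`. The step drawn here, read from left to right, is a Curtius rearrangement. What do you have on the left? One molecule, a carbonyl azide on a biaryl frame. You see two benzene rings joined by a single carbon-carbon bond. One ring carries a methoxy group, meta to that link. The other ring carries the reacting group at C9, also meta to the link. What is attached to C9? The carbonyl carbon C1, which holds a double bond to an unlabelled oxygen and a single bond to N8. From N8 the chain runs on to N7 and N3, three nitrogens in a row, with N8-N7 and N7-N3 both drawn double, a formal plus charge on N7 and a formal minus charge on N3. What do you have on the right? Two molecules. One is an isocyanate, in which the ring carbon C9 carries N8. The other is dinitrogen, made of N7 and N3, with no formal charge on either atom. Where does C9 go? C9 passes from C1 to N8. And the bonds that stay in place between their atoms? C1-N8 rises to a double bond, which gives C1 two double bonds, one to N8 and one to oxygen. N7-N3 rises to a triple bond. N8 has C9 and C1 as its two partners. The energies are electronic, in the gas phase; a reaction energy is the difference between the separate, relaxed molecules of the two sides; the geometries come from B3LYP-D3(BJ)/def2-SVP and stay the same at both levels. This step's reaction energy is -43.7 kcal/mol at B3LYP-D3(BJ)/def2-SVP and -48.4 kcal/mol at B3LYP-D3(BJ)/def2-TZVP, a shift of -4.7 kcal/mol. For this class (224 counted steps), the median shift is -4.8 kcal/mol, with eight of ten between -5.4 kcal/mol and -4.5 kcal/mol; this step is among those counted and lies inside that span. With a further step of this class in hand, the reaction energy at B3LYP-D3(BJ)/def2-TZVP is estimated as the one at B3LYP-D3(BJ)/def2-SVP less 4.8 kcal/mol, usually to within 0.6 kcal/mol, as far as that span reaches from the median; the margin tells how well the one level can stand in for the other in this class, not how accurate either is. Applied to this step, the rule turns -43.7 kcal/mol into -48.5 kcal/mol (less 4.8 kcal/mol), against -48.4 kcal/mol at B3LYP-D3(BJ)/def2-TZVP, a gap of 0.1 kcal/mol, inside the margin.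

How often such an estimate holds was counted on some computed cases of the class; for further cases it may hold less often.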